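`[H]/[N:1]=[C:2](O)\[CH:9]=[C:4](\O)[C-:6]=[NH2+:3]`

Student: How far does the barrier of this ring closure move when the level of theory is changed?

Tutor: Begin with the bonds. One bond has to be made, N1-C6, which forms between the imine nitrogen at one end of the chain and the carbon at the other end that carries the formal negative charge. As drawn, no bond is broken. The open chain is `[H]/[N:1]=[C:2](O)\[CH:9]=[C:4](\O)[C-:6]=[NH2+:3]`. Read along it: N1 is doubly bonded to C2, C2 bears a hydroxyl group and is joined to C9, C9 is doubly bonded to C4, C4 bears the second hydroxyl group and is joined to C6, and C6 is doubly bonded to N3, the nitrogen with the formal positive charge. The product is `O[c:2]1[nH:1][c:6]([NH2:3])[c:4](O)[cH:9]1`, where N3 has become an amino group on C6. Drawn as single, C6-N3 drops to a single bond. At the saddle point the reacting atoms N1, C2, C9, C4 and C6 form a ring of five atoms.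

The saddle point and the minima on both sides of it were located at B3LYP-D3(BJ)/def2-SVP, and the other levels are single points on those structures. Before any number, the convention: energies are given in electronic energy at B3LYP-D3(BJ)/def2-SVP in the gas phase, unless something else is named, and a barrier is counted from the minimum at the reactant end of the path.

How high is the climb at the geometry's own level? The calculation gives a barrier of 13.5 kcal/mol in electronic energy above the minimum at the reactant end of the path at B3LYP-D3(BJ)/def2-SVP in the gas phase. What does the closure release there? The calculation gives a -36.9 kcal/mol reaction energy in electronic energy between the minima at the two ends of the path at B3LYP-D3(BJ)/def2-SVP in the gas phase.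

What does the second level say? The calculation then gives a barrier of 14.3 kcal/mol in electronic energy above the minimum at the reactant end of the path at B3LYP/def2-SVP//B3LYP-D3(BJ)/def2-SVP in the gas phase, and beside it stands a -36.6 kcal/mol reaction energy in electronic energy between the minima at the two ends of the path at B3LYP/def2-SVP//B3LYP-D3(BJ)/def2-SVP in the gas phase. Set side by side, at B3LYP-D3(BJ)/def2-SVP, in electronic energy, the D3(BJ) dispersion term moves the barrier, counted from the minimum at the reactant end of the path, by 0.8 kcal/mol, which counts as about the same.

What does the third level say? Here the calculation gives a barrier of 15.8 kcal/mol in electronic energy above the minimum at the reactant end of the path at M06-2X/def2-TZVP//B3LYP-D3(BJ)/def2-SVP in the gas phase. For the closure as a whole it gives a -38.9 kcal/mol reaction energy in electronic energy between the minima at the two ends of the path at M06-2X/def2-TZVP//B3LYP-D3(BJ)/def2-SVP in the gas phase. As for the shift you asked about, set against B3LYP-D3(BJ)/def2-SVP, M06-2X/def2-TZVP//B3LYP-D3(BJ)/def2-SVP raises the barrier, counted from the minimum at the reactant end of the path, by 2.3 kcal/mol, both in electronic energy in the gas phase.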